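`C[C:5]#[N+:8][S-:2].CO[C@H](C)[CH:6]=[O:1]`

The bonds to make are C5-C6 and S2-O1, and the labelled reaction is the place to read them: `C[C:5]#[N+:8][S-:2].CO[C@H](C)[CH:6]=[O:1]>>CO[C@H](C)[C@@H:6]1[C:5](C)=[N:8][S:2][O:1]1`. The step drawn here, read from left to right, is a 1,3-dipolar cycloaddition of a nitrile sulfide to a carbonyl group. This way round is one of two ways in which these two partners could add; calculation alone does not settle which way such partners take in an experiment.

The left side holds two molecules. The nitrile sulfide is a short chain: a methyl group on C5, C5 triply bonded to N8, and N8 singly bonded to S2, with a formal plus charge on N8 and a formal minus charge on S2. The other molecule is an aldehyde. Its carbonyl carbon C6 carries one hydrogen and is double-bonded to O1, and the carbon next to C6 bears a methoxy group, a methyl group and a hydrogen. The right side is one neutral molecule with a five-membered ring, made up of C6, C5, N8, S2 and O1 in that order. C5-C6 is a new bond that joins the nitrile carbon to the carbonyl carbon. S2-O1 is a new bond that closes the ring. No bond breaks outright. C6-O1 drops to a single bond. C5-N8 is drawn triple on the left and double on the right. C6 now carries a hydrogen, O1, C5 and the side-chain carbon, and it is drawn as a stereocentre.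

One set of geometries, optimised at B3LYP-D3(BJ)/def2-SVP, serves both levels; a reaction energy is the difference between the separate, relaxed molecules of the two sides; the energies are electronic, in the gas phase. For this step the calculation gives a reaction energy of -17.9 kcal/mol at B3LYP-D3(BJ)/def2-SVP and of -27.3 kcal/mol at ωB97M-V/def2-TZVP; that is a shift of -9.4 kcal/mol. Within the class, over 63 counted steps, the median shift is -8.3 kcal/mol and eight of ten fall between -10.0 kcal/mol and -6.9 kcal/mol; this step, not one of those counted, lies inside that span. For a further step of this class, the reaction energy at ωB97M-V/def2-TZVP is estimated as the one at B3LYP-D3(BJ)/def2-SVP less 8.3 kcal/mol, give or take 1.7 kcal/mol (how far the span above reaches from its median); such a margin covers the move from one level to the other and says nothing of the error left at the second. This step by the rule: -17.9 kcal/mol less 8.3 kcal/mol comes to -26.2 kcal/mol; the value computed at ωB97M-V/def2-TZVP is -27.3 kcal/mol; the difference, 1.1 kcal/mol, is inside the margin.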